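Question: for the step `N([N:8]=[O:5])[NH2:3]>>[nH]1[n:8]([OH:5])[nH:3]1`, how high is the barrier, how long are the forming bonds at the saddle point, and where along the path does the transition state lie?

On seeing the structures, the forecaster thought of a ring closure coupled to a hydrogen shift. The open chain `[NH2:3]N[N:8]=[O:5]` carries an amino end and a nitroso end, and the product `[OH:5][n:8]1[nH][nH:3]1` is a ring of three nitrogen atoms with a hydroxyl group on one of them. Read off the drawing, N3-N8 forms and closes that ring. O5-H3 forms as well, and N3-H3 breaks. The nitrogen-oxygen double bond of the reactant is drawn as a single bond in the product. The reacting atoms N3, N8, O5 and H3 make up a ring of four atoms at the transition state.

The forecaster reasoned that the two events would be tightly coupled. It reasoned that the approach of N3 to N8 should take double-bond character out of the nitroso group and build negative character on O5, which should then draw H3 across. The forecaster judged the step costly on several counts. A ring built only of nitrogen atoms with lone pairs on neighbouring centres should lie above the open chain. The four-centre hydrogen bridge was expected to be strongly bent, with poor overlap. The forecaster assumed that the donation of the amino-type nitrogen into the nitroso group would be given up on the way, and that no substituent would offset these costs. From these points it expected a high barrier. The forecaster concluded that the transition state should look like the product and therefore be late. The N3-N8 distance was expected to be contracted toward a single bond yet still longer than the ring bond of the product. The forecaster pictured H3 near the midpoint of its transfer, with a distance to O5 that should lean to the long side.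

Now the geometry of the saddle point. The calculation gives 1.38 Å for O5-H3 and 1.55 Å for N3-N8 and 1.22 Å for N3-H3 at the transition state. For reference, the calculation gives N3-N8 measuring 1.43 Å at the product end of the path and O5-H3 measuring 0.98 Å.

How far has each bond come? Here by bond order is meant the Wiberg bond order in the IAO basis, by charge the IAO charge, at B3LYP-D3(BJ)/def2-SVP. According to the calculation, N3-N8 has made 84% of its change in bond order at the transition state. For the hydrogen transfer, N3-H3 has made 42% of its change in bond order, and O5-H3 has made 40% of its change in bond order. In the calculation, N3-N8 is further along than O5-H3 at the transition state, and along the path the bonds change in one stage. Over the whole set, on average the three forming and breaking bonds stand at 55% of their change in bond order at the transition state. On the oxygen atom the calculation gives O5 with a charge of -0.35 e at the reactant end of the path and then O5 with a charge of -0.51 e at the transition state.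

Then the energy. In what comes next, energies are given in electronic energy at ωB97M-V/def2-TZVP//B3LYP-D3(BJ)/def2-SVP in the gas phase, unless something else is named, and a barrier is counted from the minimum at the reactant end of the path. The calculation gives a 74.8 kcal/mol barrier in electronic energy above the minimum at the reactant end of the path at ωB97M-V/def2-TZVP//B3LYP-D3(BJ)/def2-SVP in the gas phase. For the step as a whole it gives a reaction energy of 35.0 kcal/mol in electronic energy between the minima at the two ends of the path at ωB97M-V/def2-TZVP//B3LYP-D3(BJ)/def2-SVP in the gas phase.

The verdicts, item by item. On the height: the blind forecast of 52.0 kcal/mol for the barrier in electronic energy above the minimum at the reactant end of the path at ωB97M-V/def2-TZVP//B3LYP-D3(BJ)/def2-SVP in the gas phase came out 22.8 kcal/mol too low. On the ring-closing distance: the blind forecast of 1.85 Å for N3-N8 at the transition state came out 0.30 Å too long. On the hydrogen's new bond: the forecast of 1.25 Å for O5-H3 came out 0.13 Å too short, which counts as a hit. On the place of the saddle point along the path: the blind forecast that the transition state would be late does not hold: this is a central transition state.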